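How close can somebody come to this step's barrier and transition state with nothing but the drawn structures?

Let us begin with what the forecaster could see, and what not. It saw the structures, the bonds that change, the level, the medium and the question asked, and it saw no number of the calculation. What lay in front of it was this reaction: `C[C:4](C)=[S+:7][O-:2].O=[N+]([O-])c1cccc([C:9]#[CH:1])c1>>C[C:4]1(C)[S:7][O:2][C:9](c2cccc([N+](=O)[O-])c2)=[CH:1]1`. The step drawn here, read from left to right, is a 1,3-dipolar cycloaddition of a sulfine (a thiocarbonyl oxide) to an alkyne. Partner A is `C[C:4](C)=[S+:7][O-:2]`, which bears O2, C4 and S7, and partner B is `[CH:1]#[C:9]c1cccc([N+](=O)[O-])c1`, which bears C1 and C9.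

Read the drawing slowly before any reasoning starts. In partner A, C4 carries two methyl groups and a double bond to S7. S7 has a formal positive charge and is joined to O2, which has a formal negative charge. In partner B, C1 is the terminal alkyne carbon with its hydrogen, and C9 bears the aryl ring, with the nitro group in the meta position. Two bonds form: C4-C1 and O2-C9. C4-S7 drops to a single bond. The product holds a ring of five atoms, running C4, S7, O2, C9, C1, and a double bond joins C1 and C9 in that ring.

The forecaster reasoned that the carbon end of the sulfine would be its nucleophilic end. It expected the nitro group to make the alkyne poor in electrons. It reasoned that attack at C1 would put the developing negative character on C9, where the nitrophenyl group should stabilize it. C4-C1 should then be the shorter of the two forming bonds at the transition state, and O2-C9 should close onto C9 later.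

The forecaster argued that the alkyne would have to bend out of its linear shape and that a sulfine would be only moderately reactive. It expected the nitro group to help somewhat. It assumed that the lost translational and rotational freedom would add a further cost in free energy. With one forming bond partly made and the other still open, the transition state should sit in the middle of the path.

Now to the calculation, one item at a time, and geometry comes first. The optimised structure has a C4-C1 distance of 2.06 Å at the transition state. The forecast of 2.20 Å for C4-C1 was 0.14 Å too long, which counts as a hit. Turning to the carbon-oxygen bond, the same structure has an O2-C9 distance of 2.46 Å. The forecast of 2.45 Å for O2-C9 was 0.01 Å too short, which counts as a hit. The ring, once closed, has a C4-C1 distance of 1.51 Å at the product end of the path and an O2-C9 distance of 1.36 Å.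

For the next question a second measure helps: charges are IAO charges and bond orders are Wiberg bond orders in the IAO basis, at B3LYP-D3(BJ)/def2-SVP. The two forming bonds show C4-C1 with a bond order of 0.43 at the transition state and O2-C9 with a bond order of 0.19. Among the bonds present from the start, the calculation has C4-S7 with a bond order of 1.23, C1-C9 with a bond order of 2.42 and S7-O2 with a bond order of 1.19. In terms of progress, C4-C1 has covered 42% of the way to its product bond order, and O2-C9 has covered 18% of the way to its product bond order. The two forming bonds have made 30% of their change in bond order on average. The pair comes with a synchronicity of 0.59 at the transition state. Along the path the bonds change in one stage. That leaves the place of the transition state on the path. The blind forecast that the transition state would be central does not hold: this is an early transition state.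

Now the energies. Energies are given in free energy (low modes after Grimme, 1 atm) at ωB97X-D/def2-TZVP//B3LYP-D3(BJ)/def2-SVP in the gas phase, unless something else is named, and a barrier is counted from the separated molecules. Start with the frontier orbitals, where the gap from the HOMO of partner A to the LUMO of partner B at B3LYP-D3(BJ)/def2-SVP, 3.7 eV, is smaller than the gap from the HOMO of partner B to the LUMO of partner A at B3LYP-D3(BJ)/def2-SVP, 5.4 eV. Next comes the cost of deforming each partner: the electronic distortion energy of partner B at B3LYP-D3(BJ)/def2-SVP in the gas phase, 8.9 kcal/mol, is smaller than that of partner A, 16.1 kcal/mol. Between the deformed partners the calculation places an electronic interaction energy of -12.6 kcal/mol between the two distorted partners at the transition state at B3LYP-D3(BJ)/def2-SVP in the gas phase. The 16.1 kcal/mol of electronic energy to distort partner A, the 8.9 kcal/mol of electronic energy to distort partner B and the electronic interaction energy of -12.6 kcal/mol between them add up to the barrier of 12.4 kcal/mol in electronic energy above the separated molecules at B3LYP-D3(BJ)/def2-SVP in the gas phase.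

For the step as a whole the calculation reaches a reaction energy of -28.6 kcal/mol in free energy (low modes after Grimme, 1 atm) between the separate, relaxed molecules of the two sides at ωB97X-D/def2-TZVP//B3LYP-D3(BJ)/def2-SVP in the gas phase. One height remains to be named. The step must clear a barrier in free energy (low modes after Grimme, 1 atm) above the separated molecules at ωB97X-D/def2-TZVP//B3LYP-D3(BJ)/def2-SVP in the gas phase that comes to 39.1 kcal/mol. The blind forecast of 29.0 kcal/mol for the barrier in free energy (low modes after Grimme, 1 atm) above the separated molecules at ωB97X-D/def2-TZVP//B3LYP-D3(BJ)/def2-SVP in the gas phase was 10.1 kcal/mol too low.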